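The alkene `O=C/[CH:3]=[CH:5]/C(F)(F)F` carries an aldehyde group on C3 and a trifluoromethyl group on C5, and the two groups stand on opposite sides of the double bond. Its partner is the peroxy acid `C[C:9](=[O:4])[O:7][OH:10]`, in which the outer oxygen O10 bears the hydrogen H10 and is joined through O7 to the carbonyl carbon C9, whose other oxygen is O4. In labelled form the reaction is `O=C/[CH:3]=[CH:5]/C(F)(F)F.C[C:9](=[O:4])[O:7][OH:10]>>O=C[C@@H:3]1[C@@H:5](C(F)(F)F)[O:10]1.C[C:9]([OH:4])=[O:7]`. The products are an epoxide, a ring of three atoms as drawn, and acetic acid. To get there, C3-O10 forms and C5-O10 forms, O10-O7 breaks, O10-H10 breaks, and H10-O4 forms. C3-C5 and C9-O4 each drop to a single bond, and C9-O7 rises to a double bond. In the shape found for the transition state, the aldehyde carbonyl group is s-trans to the reacting C3-C5 double bond.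

The forecaster reasoned that both groups on the alkene pull electron density away from it, so that the alkene should answer poorly to an oxygen that seeks electrons. The barrier was therefore expected to lie above that of an ordinary alkene. The forecaster thought that oxygen delivery and proton shift would be coupled within one cyclic array. It reasoned that the bond from oxygen to carbon should take the lead, and that the proton would reach O4 only once the peroxide bond had given way. The forecaster argued that the proton shift would run on from the same saddle point with no minimum in between, so a single continuous passage was expected. As for the position of the saddle point, the forecaster reasoned that further bonding between oxygen and carbon would be needed ahead of the energy maximum, and its guess was a central transition state.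

Two conventions come before the numbers. Throughout, energies are given in electronic energy at B3LYP-D3(BJ)/def2-SVP in the gas phase, unless something else is named, and a barrier is counted from the complex of the two partners. In addition, by bond order is meant the Wiberg bond order in the IAO basis, by charge the IAO charge.

On the reactant side of the path the thing to look at is where O10 stands relative to the two alkene carbons, and what the peroxide bond is doing there: at 23% of the stretch of the path in which the bonds change the electronic energy at B3LYP-D3(BJ)/def2-SVP in the gas phase is 19.5 kcal/mol above the complex of the two partners, with C3-O10 at 2.43 Å (bond order 0.11), C5-O10 at 2.01 Å (0.19), H10-O4 at 1.62 Å (0.14), O10-H10 at 1.01 Å (0.71), O10-O7 at 1.59 Å (0.82). The top of the path is the next matter, and the transition state comes at 43% of the stretch of the path in which the bonds change. The computed climb is a 25.7 kcal/mol barrier in electronic energy above the complex of the two partners at B3LYP-D3(BJ)/def2-SVP in the gas phase. A single-point energy on the same geometry yields a 36.5 kcal/mol barrier in electronic energy above the complex of the two partners at ωB97M-V/def2-TZVP//B3LYP-D3(BJ)/def2-SVP in the gas phase. On the height, the blind forecast of 20.0 kcal/mol for the barrier in electronic energy above the complex of the two partners at B3LYP-D3(BJ)/def2-SVP in the gas phase was 5.7 kcal/mol too low. The blind forecast that the transition state would be central does not hold: judged by how far the bond changes have come, the transition state is early.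

How are the five bonds distributed at this saddle point? Between the two bonds to carbon, at the transition state, C5-O10 is further along than C3-O10. For the proton, at the transition state, O10-O7 is further along than H10-O4, and at the transition state, H10-O4 and O10-H10 are about equally far along.

Beyond the saddle point the question is where each bond makes its change. In the calculation, C5-O10 reaches half of its change at 42% of the stretch of the path in which the bonds change, and O10-O7 reaches half of its change at 46% of that stretch. The proton's new bond comes next in view: H10-O4 reaches half of its change at 72% of that stretch. Now the sequence. The blind forecast that C5-O10 would change before H10-O4 along the path holds: along the path C5-O10 changes before H10-O4. Concerning the form of the path as a whole, the forecast that the path would run in one stage holds: the path runs in one stage.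

What remains is the product end, where the proton's position between O10 and O4 and the second bond of the epoxide ring are the things to inspect: at 95% of the stretch of the path in which the bonds change the electronic energy at B3LYP-D3(BJ)/def2-SVP in the gas phase is 15.0 kcal/mol below the complex of the two partners, with C3-O10 at 1.81 Å (bond order 0.72), C5-O10 at 1.39 Å (0.96), H10-O4 at 0.99 Å (0.72), O10-H10 at 1.64 Å (0.13), O10-O7 at 2.24 Å (0.07).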